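At the reactant end of the path nothing joins the two molecules, and a sceptic trusts only what is drawn: `CC/[CH:5]=[N+:6](/C)[CH2-:7].C/[CH:3]=[CH:2]/C>>CC[C@H:5]1[N:6](C)[CH2:7][C@H:2](C)[C@H:3]1C`. As drawn, from left to right, this step is a 1,3-dipolar cycloaddition of an azomethine ylide to an alkene. Take the left-hand molecule atom by atom. C5 bears an ethyl group and is double-bonded to N6, which carries a methyl group and a formal positive charge. N6 is also joined to C7, a methylene end with a formal negative charge. The other molecule has a double bond between C3 and C2, and each of these two carbons bears a methyl group. Check the right-hand side against that. Two bonds form, C5-C3 and C7-C2. C5-N6 drops to a single bond, and so does C3-C2. The drawn product holds a ring of five atoms, one of them nitrogen. Its ring atoms are C5, N6, C7, C2 and C3, in that order. The drawing settles no more than that.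

Before any number is believed, its terms need fixing: unless something else is named, barriers are counted from the complex of the two partners and given in electronic energy, in the gas phase, at B3LYP-D3(BJ)/def2-SVP. Bonds are judged by a stated yardstick too: the charges are IAO charges and the bond orders are of Wiberg's kind, in the IAO basis. Start with the atoms that must meet, C5 with C3 and C7 with C2. How far does C5 stand from C3, and C7 from C2, near the start of the stretch? 1% of the way along the stretch of the path in which the bonds change, the electronic energy at B3LYP-D3(BJ)/def2-SVP in the gas phase lies 3.1 kcal/mol above the complex of the two partners; C5-C3 measures 2.96 Å (bond order 0.05), C7-C2 measures 2.95 Å (0.05). The path has a single stage.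

Where does the transition state lie? In the calculation, 39% of the stretch of the path in which the bonds change lies before the transition state. How high is the barrier? The climb comes out as a barrier of 7.8 kcal/mol in electronic energy above the complex of the two partners at B3LYP-D3(BJ)/def2-SVP in the gas phase. Beside it stands a barrier of 10.3 kcal/mol in electronic energy above the complex of the two partners at ωB97M-V/def2-TZVP//B3LYP-D3(BJ)/def2-SVP in the gas phase.

A height is one thing; C5-C3 and C7-C2 are another. How far have the two forming bonds come at the transition state? Early or late is judged here by the bond orders: on average the two forming bonds have come 27% of their way at the transition state (early under 40%, late over 60%), which makes it early; the place on the way, in per cent of the stretch, is a second measure.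

C5 and C7 flank N6, and C3 and C2 are the atoms they must reach. What has become of C5-C3 and C7-C2 at a point beyond the transition state? 76% of the way along the stretch of the path in which the bonds change, the electronic energy at B3LYP-D3(BJ)/def2-SVP in the gas phase lies 17.3 kcal/mol below the complex of the two partners; C5-C3 measures 2.06 Å (bond order 0.75), C7-C2 measures 1.87 Å (0.82). At 76% of that stretch the path is not yet at its end: the energy there lies 42.3 kcal/mol above the minimum at the product end of the path. The calculation gives a reaction energy of -59.6 kcal/mol in electronic energy between the minima at the two ends of the path at B3LYP-D3(BJ)/def2-SVP in the gas phase.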